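In the step `C=C/[CH:3]=[C:4](c1ccc(C)cc1)\[CH:9]=[CH:2]/[CH3:1]>>C=C[CH2:3]/[C:4](c1ccc(C)cc1)=[CH:9]\[CH:2]=[CH2:1]`, C3 carries a vinyl group and its neighbour C4 carries a para-tolyl group, while C1 is the methyl carbon on C2. C9 links C2 to C4. The H1-C1 bond breaks and the H1-C3 bond forms. In the same step C1-C2 and C9-C4 each rise to a double bond, and C2-C9 and C4-C3 each drop to a single bond.

As drawn, from left to right, this step is a [1,5]-sigmatropic hydrogen shift.

The forecaster pictured a concerted shift with no charge build-up. It assumed that the cis placement of C1 relative to C4 would spare any isomerisation penalty. It reasoned that the aryl and vinyl groups would stabilise partial radical character a little. The forecaster argued that this help should be outweighed by the cost of stretching the carbon-hydrogen bond and bending the hydrogen across the chain.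

The forecaster reasoned that the product would give up a conjugative link and some alkene substitution. It expected the vinyl group on C3 to end up isolated and the new alkene at C1 to be terminal. That loss should place the product above the reactant. The forecaster judged that relief of a twist in the reactant would partly offset it.

How high does this shift climb, and where does it end? Barriers are counted from the reactant at its lowest located minimum; unless something else is named they are given in electronic energy, in the gas phase, at ωB97M-V/def2-TZVP//B3LYP-D3(BJ)/def2-SVP. For the saddle point, the calculation gives a 40.3 kcal/mol barrier in electronic energy above the reactant at its lowest located minimum at ωB97M-V/def2-TZVP//B3LYP-D3(BJ)/def2-SVP in the gas phase. The blind forecast of 33.0 kcal/mol for the barrier in electronic energy above the reactant at its lowest located minimum at ωB97M-V/def2-TZVP//B3LYP-D3(BJ)/def2-SVP in the gas phase lies 7.3 kcal/mol under the calculated value.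

Turning to the level of theory, on the geometries optimised at B3LYP-D3(BJ)/def2-SVP, the saddle point's and those of the minima on both sides, the barrier in electronic energy above the reactant at its lowest located minimum in the gas phase comes to 37.4 kcal/mol at B3LYP-D3(BJ)/def2-SVP, 40.3 kcal/mol at M06-2X/6-31G(d), 40.6 kcal/mol at M06-2X/def2-TZVP and 40.3 kcal/mol at ωB97M-V/def2-TZVP. Going from B3LYP-D3(BJ)/def2-SVP to M06-2X/6-31G(d)//B3LYP-D3(BJ)/def2-SVP, in electronic energy in the gas phase, raises the barrier, counted from the reactant at its lowest located minimum, by 2.9 kcal/mol. Likewise, going from B3LYP-D3(BJ)/def2-SVP to M06-2X/def2-TZVP//B3LYP-D3(BJ)/def2-SVP, in electronic energy in the gas phase, raises the barrier, counted from the reactant at its lowest located minimum, by 3.2 kcal/mol.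

The step ends on a reaction energy in electronic energy between the minima at the two ends of the path at ωB97M-V/def2-TZVP//B3LYP-D3(BJ)/def2-SVP in the gas phase that comes to 1.6 kcal/mol. The path also carries a reaction energy in electronic energy between the minima at the two ends of the path at B3LYP-D3(BJ)/def2-SVP in the gas phase that comes to 3.1 kcal/mol. The reaction further has a reaction energy in electronic energy between the separate, relaxed molecules of the two sides at ωB97M-V/def2-TZVP//B3LYP-D3(BJ)/def2-SVP in the gas phase that comes to 4.0 kcal/mol. The blind forecast of 3.0 kcal/mol for the reaction energy in electronic energy between the separate, relaxed molecules of the two sides at ωB97M-V/def2-TZVP//B3LYP-D3(BJ)/def2-SVP in the gas phase lies 1.0 kcal/mol under the calculated value and counts as a hit.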